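On seeing `c1cc(ccc1OC)/[CH:8]=[CH:2]/C(n1c2ccc(cc2cc1)Cl)=O.[CH:9]1=[CH:4][CH:7]=[CH:3]C1>>[C@H:9]12[C@@H:2]([C@@H:8](c3ccc(OC)cc3)[C@@H:3](C2)[CH:7]=[CH:4]1)C(=O)n1ccc2c1ccc(c2)Cl`, the forecaster reasoned that C8-C3 and C2-C9 would form in a single step. The forecaster was shown the drawings, the changing bonds, the method and the questions, and no number.

Read left to right, the step is a Diels-Alder reaction.

In the substrate, C8 bears the methoxyphenyl group and C2 bears the acyl group. In the cyclopentadiene, C3 and C9 are the two ends of the diene.

Which of the two new bonds should be the shorter at the transition state? The forecaster reasoned that the lone pair of the ring nitrogen would be shared with its aromatic ring. It argued that the carbonyl would then be a stronger acceptor than an ordinary amide. That should make C8 the more electrophilic end, and C8-C3 should run ahead of C2-C9. The forecaster reasoned that the methoxyphenyl group would oppose this. The group should donate electrons into the alkene, and its conjugation should be partly given up as C8 pyramidalized. Both effects should reduce the difference between the two bonds. The forecaster concluded that the two lengths would differ only modestly, with C8-C3 the shorter.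

How high should the barrier be? The forecaster judged that the cyclopentadiene would be a very reactive, pre-organized diene, so the intrinsic barrier should be low. It reasoned that the aryl group on C8 would add to the barrier of a simple acrylic partner. It thought that the stronger acceptor and a dispersion contact between the aromatic acyl group and the diene would partly offset that addition.

Now the energies. A neural network potential named OrbMol v2 gave structures and energies. The potential aims to copy ωB97M-V/def2-TZVPD. Geometries and energies both carry a correction from a small network trained on related steps at the potential's target DFT level. Barriers count from the separated molecules, in gas-phase electronic energy. The whole step carries a reaction energy of -25.2 kcal/mol between the separated, relaxed molecules of the two sides. For the climb, the computation gives an activation barrier of 12.1 kcal/mol. The blind forecast of 15.0 kcal/mol for the barrier lay 2.9 kcal/mol too high. The barrier belongs to one starting conformer.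

How far have the bonds changed at the saddle point? GFN2-xTB yielded the Wiberg bond orders and the charges. As drawn in the product, C7-C4 rises to a double bond, while C8-C2, C3-C7 and C4-C9 each drop to a single bond. The two new bonds appear in the computed structure as C8-C3 with a bond order of 0.39 in the transition structure and C2-C9 with a bond order of 0.27. The former alkene of the substrate shows C8-C2 with a bond order of 1.39. The diene carbons show C3-C7 with a bond order of 1.42, C7-C4 with a bond order of 1.41 and C4-C9 with a bond order of 1.48.

How long are the two new bonds? The product has a C8-C3 separation of 1.57 Å at the product end of the path and C2-C9 at 1.57 Å at the product end. The saddle point shows a C8-C3 distance of 2.08 Å. The guess of 2.15 Å for C8-C3 proved 0.07 Å too long. For the partner bond, the same structure has C2-C9 of length 2.30 Å in the transition structure. The guess of 2.28 Å for C2-C9 lay 0.02 Å too short. The carbonyl group on the alkene lies under the diene (endo), and the other approach is not told here.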